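`O=c1o[cH:7][cH:6][cH:2][c:4]1C(F)(F)F.CO[C:8]#[C:9]C`

The question is what exchanging the methoxy group on C8 of the alkyne for a methylthio group does to the barrier of this cycloaddition and to its transition state.

The ring `O=c1o[cH:7][cH:6][cH:2][c:4]1C(F)(F)F` carries a trifluoromethyl group on C4, and C7 stands next to the ring oxygen. C4 and C7 are joined through C2 and C6 on one side and through the lactone on the other. The alkyne `C[C:9]#[C:8]OC` carries a methyl group on C9 and the methoxy group on C8. In `C[C:9]#[C:8]SC` a methylthio group takes that place on C8. The reaction as drawn is `O=c1o[cH:7][cH:6][cH:2][c:4]1C(F)(F)F.CO[C:8]#[C:9]C>>CO[C:8]1=[C:9](C)[C@@H:7]2OC(=O)[C@@:4]1(C(F)(F)F)[CH:2]=[CH:6]2`. Two bonds form, C4-C8 and C7-C9. The varied group sits directly on C8, an atom that gains a bond. The triple bond C8-C9 becomes a double bond in the product, and C2-C6 is drawn as a double bond there.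

The forecaster reasoned that the lactone carbonyl and the trifluoromethyl group would make the ring electron-poor, and that the donor character of the alkyne would drive the reaction. The forecaster argued that oxygen would overlap better with the triple bond, while sulfur should start from a higher-lying occupied level. It thought that sulfur would also bring more favourable contacts with the ring. It concluded that the methylthio member would have the lower barrier and that the stronger conjugation of oxygen would partly compensate.

Energies are given in electronic energy at ωB97M-V/def2-TZVP//B3LYP-D3(BJ)/def2-SVP in the gas phase, unless something else is named, and a barrier is counted from the separated molecules. The blind forecast that the methylthio member would have the lower barrier does not hold: the barrier in electronic energy above the separated molecules at ωB97M-V/def2-TZVP//B3LYP-D3(BJ)/def2-SVP in the gas phase for the methylthio member, 23.9 kcal/mol, is higher than that for the methoxy member, 21.3 kcal/mol. As for the size of the gap, the blind forecast of 2.0 kcal/mol for the gap by which the methylthio member would lie below the other, both barriers taken in electronic energy above the separated molecules at ωB97M-V/def2-TZVP//B3LYP-D3(BJ)/def2-SVP in the gas phase, came out 4.6 kcal/mol too large. The barrier in electronic energy above the separated molecules at ωB97M-V/def2-TZVP//B3LYP-D3(BJ)/def2-SVP in the gas phase of the methylthio member lies 2.6 kcal/mol above that of the methoxy member.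

Now the transition states, beginning with C4-C8, the forming bond on the atom that carries the varied group. C4-C8 at the transition state of the methoxy member, 2.86 Å, is shorter than that bond at the transition state of the methylthio member, 2.95 Å. Bond orders are Wiberg bond orders in the IAO basis, at B3LYP-D3(BJ)/def2-SVP. For the other forming bond and the progress of both, the two members are about the same in the C7-C9 distance, the mean share of their change in bond order that the two forming bonds have made and the synchronicity, all at the transition state. Within each member, at the transition state of the methoxy member, C7-C9 is further along than C4-C8, and C7-C9 is further along than C4-C8 at the transition state of the methylthio member. On the position along the path, the transition state is early in both members. At the product end of the step, the reaction energy in electronic energy between the separate, relaxed molecules of the two sides at ωB97M-V/def2-TZVP//B3LYP-D3(BJ)/def2-SVP in the gas phase for the methylthio member, -37.4 kcal/mol, is higher than that for the methoxy member, -44.8 kcal/mol.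

Does the C4-C8 distance at the transition state go along with the barrier here?

In this pair the lower barrier in electronic energy above the separated molecules at ωB97M-V/def2-TZVP//B3LYP-D3(BJ)/def2-SVP in the gas phase goes with the shorter C4-C8 distance at the transition state.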